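As drawn, `C1C[N+:7]([O-:2])=[CH:4]C1.C[N:9]=[CH2:3]>>C[N:9]1[C@@H:4]2CCC[N:7]2[O:2][CH2:3]1` brings together a methyl group on one reacting nitrogen, N9, and an oxygen, O2, on the other, N7. As drawn, from left to right, this step is a 1,3-dipolar cycloaddition of a nitrone to an imine. The nitrone is `[O-:2][N+:7]1=[CH:4]CCC1`, a ring of five atoms: N7, C4 and three methylene carbons. N7 carries a formal positive charge, O2 carries a formal negative charge, and N7 is double-bonded to C4. One ring methylene stands on N7 and another on C4, and C4 also bears one hydrogen. The imine is `[CH2:3]=[N:9]C`, an open-chain molecule: N9 bears its methyl group and is double-bonded to C3, a methylene end with two hydrogens and no further substituent. Two bonds form between the molecules. C4-N9 joins the ring carbon of the nitrone to the imine nitrogen, and O2-C3 joins the nitrone oxygen to the imine carbon. C4-N7 drops to a single bond, and N9-C3 drops to a single bond. The product `C[N:9]1[CH2:3][O:2][N:7]2CCC[C@@H:4]12` carries no formal charges. Its new ring runs through O2, C3, N9, C4 and N7, and it shares C4-N7 with the ring of the nitrone, so the product is bicyclic. C4 is now a stereocentre bearing N9 and one hydrogen, C3 is a methylene between N9 and O2, and N9 retains its methyl group. On geometries from B3LYP-D3(BJ)/def2-SVP throughout: electronic energies in the gas phase, with barriers from the separated molecules. This step's barrier is 6.3 kcal/mol at B3LYP-D3(BJ)/def2-SVP and 10.8 kcal/mol at B3LYP-D3(BJ)/def2-TZVP: it moves by +4.5 kcal/mol. Eight of ten of the 56 steps of its class computed alike show a move between +4.1 kcal/mol and +6.5 kcal/mol, with a median of +5.1 kcal/mol: this step lies inside that span. A next step of this class computed alike: its barrier at B3LYP-D3(BJ)/def2-SVP plus the class's median, give or take 1.4 kcal/mol, is what to expect at B3LYP-D3(BJ)/def2-TZVP: it held in eight of ten or more of these steps. This step's own sum, 11.4 kcal/mol, misses its barrier at B3LYP-D3(BJ)/def2-TZVP by 0.6 kcal/mol: within the allowance; with nothing added the two barriers lie 4.5 kcal/mol apart; this step is one of the 56 steps counted.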